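`Fc1ccc([N:2]=[N+:3]=[N-:5])cc1.CO[C:7]#[C:8]C`

I start with the bonds. N2-C8 forms. N5-C7 forms. Nothing on my list breaks outright, so this is a ring closure between two molecules.

Let me put the partners down. The azide is `Fc1ccc([N:2]=[N+:3]=[N-:5])cc1`. N2 carries the fluorophenyl ring, N3 is the middle nitrogen with the positive formal charge, N5 is the terminal nitrogen with the negative one. The alkyne is `CO[C:7]#[C:8]C`. C7 bears the methoxy group, C8 bears the methyl group. The product is `CO[c:7]1[n:5][n:3][n:2](-c2ccc(F)cc2)[c:8]1C`. I count its new ring as drawn: N2, N3, N5, C7, C8, five atoms. The aryl-bearing nitrogen ends up next to the methyl-bearing carbon. The terminal nitrogen ends up next to the methoxy-bearing carbon.

Now my questions. Where on the path does the transition state lie? Do the bonds change in a single sweep or in separate episodes? How high is the barrier? How long are the two new bonds at the middle of the change, and how long at its end?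

I need conventions before I touch any number. For the bonds, by bond order is meant the Wiberg bond order in the IAO basis, by charge the IAO charge. For the energies, unless something else is named, an energy here is an electronic energy at B3LYP-D3(BJ)/def2-SVP in the gas phase, and a barrier is counted from the complex of the two partners.

I take the location of the saddle point as my starting question. In the calculation, the transition state comes at 25% of the stretch of the path in which the bonds change. I want a verdict on that position too, and judged by how far the bond changes have come, the transition state is early.

Next, the shape of the change. I follow both nitrogen-carbon contacts from the reactant end to the product end, and along the path the bonds change in one stage.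

Now the height. The path's own top gives a barrier of 23.6 kcal/mol in electronic energy above the complex of the two partners at B3LYP-D3(BJ)/def2-SVP in the gas phase. On the same geometries, the second method yields a barrier of 28.3 kcal/mol in electronic energy above the complex of the two partners at ωB97M-V/def2-TZVP//B3LYP-D3(BJ)/def2-SVP in the gas phase.

I move past the top. What I want to look at is the middle of the change, with both nitrogen-carbon contacts side by side and the energy next to them. Computed, 50% into the stretch of the path in which the bonds change, the electronic energy at B3LYP-D3(BJ)/def2-SVP in the gas phase stands at 12.1 kcal/mol above the complex of the two partners; N2-C8 is 2.07 Å long (bond order 0.53), N5-C7 is 1.81 Å long (0.69).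

Each contact also has its own midpoint, and I note them one at a time. For the aryl side, N2-C8 is half changed at 56% of the stretch of the path in which the bonds change. For the methoxy side, N5-C7 is half changed at 48% of that stretch.

What remains is the product end. There I look at the two ring bonds once more, at their lengths and bond orders, and at where the energy stands against the complex. At that end of the path, 98% into the stretch of the path in which the bonds change, the electronic energy at B3LYP-D3(BJ)/def2-SVP in the gas phase stands at 52.0 kcal/mol below the complex of the two partners; N2-C8 is 1.48 Å long (bond order 1.12), N5-C7 is 1.37 Å long (1.25).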